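`CC(C)[C:3]#[N+:5][O-:6].C[C:9](C)=[CH2:7]>>CC(C)[C:3]1=[N:5][O:6][C:9](C)(C)[CH2:7]1`

`[CH:3]#[N+:5][O-:6].C[C:9](C)=[CH2:7]>>C[C:9]1(C)[O:6][N:5]=[CH:3][CH2:7]1`

As drawn, from left to right, either reaction is a 1,3-dipolar cycloaddition of a nitrile oxide to an alkene.

The single change between the two structures: C3 carries an isopropyl group in the isopropyl member and a plain hydrogen in the hydrogen member. Everything else in the two drawings is the same, labels included, so one account covers both. One partner is the nitrile oxide: C3 is triply bonded to N5, N5 has a formal positive charge, and N5 is singly bonded to O6, which has a formal negative charge. The other partner is the same alkene in both members: a methylene end, C7, double-bonded to C9, and C9 bears two methyl groups. Two bonds form, C3-C7 and O6-C9, so the two ends of the nitrile oxide close onto the two alkene carbons. No atom pair comes apart: C7-C9 drops to a single bond, and C3-N5, triple in the nitrile oxide, is drawn double in the product. Worth noting for later: the changed group sits directly on a reacting atom, C3, the one that gains the new bond to C7. Each product is a neutral five-membered ring of C3, N5, O6, C9 and C7, with C7 now a ring methylene.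

The geometries come from the gas phase for both media; at 1.0 kcal/mol or less a gap counts as too close to call; electronic energy and the level B3LYP-D3(BJ)/def2-SVP hold for every barrier here; a barrier means, for both members, the height above the separated molecules.

The isopropyl member comes to a barrier of 8.4 kcal/mol in the gas phase, the hydrogen member to one of 9.6 kcal/mol; the isopropyl member's is the lower by 1.2 kcal/mol.

In a conductor-like polarizable continuum model of toluene one finds a barrier of 9.3 kcal/mol for the isopropyl member and of 10.5 kcal/mol for the hydrogen member: the two lie 1.2 kcal/mol apart, and the isopropyl member has the lower barrier.

With the change of medium the isopropyl member's barrier moves by +0.9 kcal/mol and the hydrogen member's by +0.9 kcal/mol: taken as the hydrogen member's barrier less the isopropyl member's, the gap is +1.2 kcal/mol before the change and after, no move to the tenth.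

Across 781 counted pairs of 884 reactions in this class, the same change of medium moves a barrier by 0.9 kcal/mol in the median and a pair's gap by 0.2 kcal/mol, sizes without sign; eight of ten gaps move by 0.4 kcal/mol or less; where the gap is called in the gas phase, in 445 pairs, the order holds in the conductor-like model of toluene in 420, turns in none and is too close to call in 25; the count holds this pair too.

If a further pair of this class is in question, the estimate of the gap in the conductor-like model of toluene is the gap in the gas phase, to within 0.4 kcal/mol in eight cases of ten; the barriers themselves move at least twice as far: 0.9 kcal/mol in the median against 0.2 kcal/mol; the 0.4 kcal/mol comes from the spread of the gaps' moves and holds nothing of the error of the continuum model.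

For this pair the gap's move is 0.0 kcal/mol: within the 0.4 kcal/mol of eight in ten; the order of the two holds, with the isopropyl member the lower in the gas phase as in the conductor-like model of toluene.

How often such an estimate holds was counted on some computed cases of the class; for further cases it may hold less often.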